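Take the first reaction as drawn: `F/[CH:2]=[CH:7]/[CH:1]=[CH2:8].Clc1ccccc1[CH:3]=[O:4]>>F[C@@H:2]1[CH:7]=[CH:1][CH2:8][C@H:3](c2ccccc2Cl)[O:4]1`. What sits on the reacting atoms? The diene `[CH2:8]=[CH:1]/[CH:7]=[CH:2]/F` carries fluorine on C2 and has a methylene end at C8. The aldehyde `[O:4]=[CH:3]c1ccccc1Cl` carries the 2-chlorophenyl group on its carbonyl carbon C3, and O4 is its oxygen. Now you swap one thing: in `COC([CH:3]=[O:4])OC` the dimethoxymethyl group stands on C3, and the diene stays as it was. Where does that change sit? On C3 itself, an atom that gains a bond. You can read two new bonds off the drawing, C8-C3 and C2-O4, and a ring of six atoms closes.

What would you predict from the structures alone? The forecaster reasoned that the 2-chlorophenyl aldehyde would give up part of its conjugation as C3 pyramidalized, and that this would raise the barrier. It reasoned that the two oxygens of the dimethoxymethyl group would make C3 more electrophilic, with no conjugation to lose. The forecaster expected the dimethoxymethyl member to have the lower barrier and guessed the gap.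

Energies are given in electronic energy at ωB97M-V/def2-TZVP//B3LYP-D3(BJ)/def2-SVP in the gas phase and a barrier is counted from the separated molecules, unless something else is named. The blind forecast that the dimethoxymethyl member would have the lower barrier holds: the barrier in electronic energy above the separated molecules at ωB97M-V/def2-TZVP//B3LYP-D3(BJ)/def2-SVP in the gas phase for the dimethoxymethyl member, 17.1 kcal/mol, is lower than that for the 2-chlorophenyl member, 19.5 kcal/mol. For the size of the gap, the blind forecast of 2.0 kcal/mol for the gap by which the dimethoxymethyl member would lie below the other, both barriers taken in electronic energy above the separated molecules at ωB97M-V/def2-TZVP//B3LYP-D3(BJ)/def2-SVP in the gas phase, came out 0.4 kcal/mol too small, which counts as a hit.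

What has the swap on C3 done to the barrier? The barrier in electronic energy above the separated molecules at ωB97M-V/def2-TZVP//B3LYP-D3(BJ)/def2-SVP in the gas phase of the dimethoxymethyl member lies 2.4 kcal/mol below that of the 2-chlorophenyl member. Beside those two barriers you can set a second pair: the barrier in electronic energy above the separated molecules at B3LYP-D3(BJ)/def2-SVP in the gas phase for the dimethoxymethyl member, 10.7 kcal/mol, is lower than that for the 2-chlorophenyl member, 14.4 kcal/mol.

Now turn to the transition states. You need the terms before you read them: the bond orders are of Wiberg's kind, in the IAO basis and the charges are IAO charges, at B3LYP-D3(BJ)/def2-SVP. Start with four readings: the two members are about the same in the mean share of their change in bond order that the two forming bonds have made, the charge on C8, the charge on C2 and the charge on C3, all at the transition state. The group stands on C3. The next bond to ask about is C8-C3, with C2-O4 as its partner in the ring. At the transition state of the dimethoxymethyl member, C8-C3 is further along than C2-O4. How evenly do the two bonds change in each member? The synchronicity at the transition state of the dimethoxymethyl member, 0.67, is smaller than that at the transition state of the 2-chlorophenyl member, 0.90. Where does each step end? The reaction energy in electronic energy between the separate, relaxed molecules of the two sides at ωB97M-V/def2-TZVP//B3LYP-D3(BJ)/def2-SVP in the gas phase for the dimethoxymethyl member, -37.3 kcal/mol, is lower than that for the 2-chlorophenyl member, -30.9 kcal/mol.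

Now look at the atom that receives the new bond from C2: the charge on O4 at the transition state of the dimethoxymethyl member, -0.50 e, is more negative than that at the transition state of the 2-chlorophenyl member, -0.45 e. Does the charge on O4 go along with the barrier here?

In this pair the lower barrier in electronic energy above the separated molecules at ωB97M-V/def2-TZVP//B3LYP-D3(BJ)/def2-SVP in the gas phase goes with the more negative charge on O4 at the transition state.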